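An acetate ester, a methyl group and two fluorines sit around the reacting atoms of `CC(=O)OC[C:4](=[CH2:9])[CH2:6][B-:5](F)(F)[N+:7](C)=[CH2:3]>>CC(=O)OC[C:4]([CH2:9][CH2:3][N:7](C)[B:5](F)F)=[CH2:6]`. As drawn, from left to right, this step is a transfer of the allyl group from boron to the imine carbon within the adduct of an allylborane with an imine, over a ring of six, giving an aminoborane. In the adduct, C4 is the inner carbon of an alkene: it is double-bonded to the methylene end C9, singly bonded to C6, and carries a methylene that bears the acetate ester through its oxygen. C6 is a methylene linking C4 to boron. B5 holds two fluorines and is bonded to N7, and it bears the formal negative charge. N7 bears the formal positive charge and a methyl group, and it is double-bonded to C3, a methylene end. In the step, C9-C3 forms and C6-B5 breaks. C4-C6 rises to a double bond, while C9-C4 and N7-C3 each drop to a single bond. The product has no formal charges: C4 now bears the methylene end C6 and a two-carbon chain, C9 and C3, running to N7, and boron has three bonds, to two fluorines and to N7. Gas phase, electronic energies, barriers from the reactant at its lowest located minimum; the geometries come from B3LYP-D3(BJ)/def2-SVP. The path computed for this step runs through the boat saddle point. This step's barrier reads 13.3 kcal/mol at B3LYP-D3(BJ)/def2-SVP and 15.4 kcal/mol at B3LYP-D3(BJ)/def2-TZVP, a move by +2.1 kcal/mol. In its class 192 steps are computed alike, median move +1.4 kcal/mol; eight of ten of those steps lie between +1.0 kcal/mol and +1.9 kcal/mol: this step lies over the upper end of that span. For a next step computed alike expect the barrier at B3LYP-D3(BJ)/def2-TZVP within 0.5 kcal/mol of its barrier at B3LYP-D3(BJ)/def2-SVP plus the class's median: in the class itself that held for eight of ten or more of the steps. Before anything is added, this step's two barriers stand 2.1 kcal/mol apart; after the median is added the sum, 14.7 kcal/mol, stands 0.7 kcal/mol away, outside the allowance. The 192 steps counted include this step.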